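Look first at what sits on the reacting atoms, as drawn: `[C@@H]1(C[CH:4]=[O:8])[C@@](CC[C@H]2[C@]1(CCCC2(C)C)C)(C)OC(C)=O.O=[C:5]([OH:3])[C@@H]1CCC[N:10]1[C:11]1CCOC[CH:2]=1>>CC1(CCC[C@]2([C@H](C[C@H:4]([OH:8])[C@@H:2]3/[C:11](CCOC3)=[N+:10]3/CCC[C@H]3[C:5](=O)[O-:3])[C@](C)(CC[C@@H]21)OC(C)=O)C)C`. C4 is an aldehyde carbon, double-bonded to O8, and a methylene group links it to a fused ring system. The enamine partner has a six-membered ring with one oxygen in it. C2 lies in that ring, double-bonded to C11, and C11 carries N10. N10 belongs to the proline ring, and the ring carbon next to it bears the acid group, C5 with O3 and H3 on it.

Which bonds must change? C4-C2 forms, O8-H3 forms and H3-O3 breaks. C4-O8 becomes a single bond, C11-C2 falls to a single bond and N10-C11 rises to a double bond. In the product N10 bears a positive charge and O3 a negative one. In kind, the step is an addition of a proline enamine to an aldehyde.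

What would you expect from these structures? The forecaster pictured C2 attacking C4 in one concerted cyclic event with the acid passing H3 to O8. It reasoned that the acid would activate the aldehyde and that no free alkoxide would form, so the step should be easy in itself. In the gas phase, though, the charge separation should have nothing to stabilise it. The forecaster expected attraction between the acid and the carbonyl and dispersion contact with the decalin to offset much of that intrinsic cost. The barrier above the separate molecules should therefore be low yet positive.

And the overall energy? The forecaster judged the exchange of the carbonyl pi bond and the enamine conjugation for a carbon-carbon sigma bond and an oxygen-hydrogen bond to be favourable. It argued that turning a neutral acid into a zwitterion should be costly in the gas phase. It expected close ion pairing and a weak contact from the new hydroxyl group to the carboxylate to reduce that cost. The reaction should come out moderately downhill overall.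

Now to the calculation. The zero is the isolated molecules, in gas-phase electronic energy, unless said otherwise. Energies and structures are those of OrbMol v2, a neural network potential.

How high is the saddle point? You get a 4.3 kcal/mol barrier, in electronic energy, above the separated molecules. The blind guess of 5.0 kcal/mol for the barrier in electronic energy above the isolated molecules came out 0.7 kcal/mol too high. The path was traced from one starting conformer.

What does a change in the kind of energy do? On the scale of free energy (low modes treated after Grimme, at 298 K and 1 atm), the barrier from the separated molecules is 15.5 kcal/mol above its value in electronic energy. That leaves you with a 19.8 kcal/mol barrier, in free energy, above the separated molecules. Low modes after Grimme means that each vibration's entropy is taken between that of an oscillator and that of a free rotor, closer to the rotor the softer the vibration.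

Is there a second zero? Yes, and it yields a 17.5 kcal/mol barrier, in electronic energy, above the complex of the two partners. From the complex of both partners the electronic barrier is 13.2 kcal/mol higher than from the separate molecules. For the free energy the same zero brings a 17.7 kcal/mol barrier, in free energy, above the complex of both partners.

Where does the step lead? This step has a reaction energy of 1.4 kcal/mol, in electronic energy, between the two end minima (the zero here is the complex, not the isolated molecules). It also shows a reaction energy of -11.7 kcal/mol, in electronic energy, between the isolated, relaxed molecules of both sides. The blind guess of -11.0 kcal/mol for the reaction energy in electronic energy between the separate, relaxed molecules of both sides lay 0.7 kcal/mol too high. The potential imitates ωB97M-V with def2-TZVPD. A correction fitted to DFT on similar steps lowered the energy of the saddle point by three tenths of a kcal/mol. Zero-point energy is left out of the electronic energies, while a hydrogen moves in this step.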